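On seeing `c1ccc([C:5]([CH:9]=[C:4]=[O:6])=[O:10])cc1.[CH:7]#[CH:1]>>c1ccc(-[c:5]2[cH:9][c:4](=[O:6])[cH:1][cH:7][o:10]2)cc1`, the forecaster reasoned that the central ketene carbon C4 would be the most electrophilic site on the left-hand side. The step drawn here, read from left to right, is a [4+2] cycloaddition of an alpha-oxoketene with an alkyne to a 4H-pyran-4-one. Partner A is `[O:6]=[C:4]=[CH:9][C:5](=[O:10])c1ccccc1`, which bears C4, C5, O6, C9 and O10, and partner B is `[CH:7]#[CH:1]`, which bears C1 and C7.

What can be read off the drawing before any number is asked for? In partner A, C4 is double-bonded to O6 and to C9. C9 is joined to C5, which carries the phenyl group and a double bond to O10. The chain O10, C5, C9, C4 offers four atoms, with O10 and C4 at its ends. Partner B offers C1 and C7, joined by a triple bond. Two bonds form, O10-C7 and C4-C1. The product `O=c1ccoc(-c2ccccc2)c1` holds a six-membered ring with one oxygen in it.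

What should the meeting of these atoms look like? The forecaster argued that a carbon between a cumulated oxygen and a conjugated acyl group should be open to attack. The forecaster judged O10 to be a much weaker nucleophile toward an unactivated alkyne carbon. It expected the carbon-carbon bond to be fairly advanced at the saddle point, and it expected the carbon-oxygen distance to stay much longer. The forecaster thought the stiff triple bond of acetylene should cost a good deal, given that no activating group would help it. The forecaster reasoned that the phenyl group on C5 would lower the barrier somewhat. It reasoned that the electrophilicity of the ketene should keep the barrier beneath that of a purely hydrocarbon diene with an alkyne. The forecaster assumed that the ketene would still keep its cumulene character at the saddle point. The forecaster concluded that the transition state should be central, with one bond partly made and the other barely started.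

How high is the climb, and on what footing is it counted? Energies are given in electronic energy at ωB97X-D/def2-SVP//B3LYP-D3(BJ)/def2-SVP in the gas phase, unless something else is named, and a barrier is counted from the separated molecules. On the way to the saddle point each partner changes shape and the two interact, and the 15.9 kcal/mol of electronic energy to distort partner A, the 7.9 kcal/mol of electronic energy to distort partner B and the electronic interaction energy of -9.1 kcal/mol between them add up to the barrier of 14.7 kcal/mol in electronic energy above the separated molecules at B3LYP-D3(BJ)/def2-SVP in the gas phase. Next comes a barrier in electronic energy above the separated molecules at ωB97X-D/def2-SVP//B3LYP-D3(BJ)/def2-SVP in the gas phase that comes to 20.3 kcal/mol. The blind forecast of 27.0 kcal/mol for the barrier in electronic energy above the separated molecules at ωB97X-D/def2-SVP//B3LYP-D3(BJ)/def2-SVP in the gas phase lies 6.7 kcal/mol over the calculated value.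

What lies at the other end of the step? The calculation places there a reaction energy in electronic energy between the separate, relaxed molecules of the two sides at ωB97X-D/def2-SVP//B3LYP-D3(BJ)/def2-SVP in the gas phase that comes to -65.5 kcal/mol. How many stages lie between the two ends? The path has a single stage.

Where, then, do the reacting atoms stand at the saddle point? Take the new carbon-carbon bond: the optimised structure has C4-C1 measuring 2.09 Å at the transition state. The forecast of 2.05 Å for C4-C1 is 0.04 Å shorter than the calculated value and counts as a hit. The carbon-oxygen contact comes next, with O10-C7 measuring 2.18 Å. The forecast of 2.50 Å for O10-C7 is 0.32 Å longer than the calculated value. Ring closure leaves C4-C1 measuring 1.47 Å at the product end of the path and O10-C7 measuring 1.35 Å.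

Distances alone say nothing on electrons, and a second measure is needed. Charges are IAO charges and bond orders are Wiberg bond orders in the IAO basis, at B3LYP-D3(BJ)/def2-SVP. For the two new contacts, the bond order of O10-C7 at the transition state, 0.20, is smaller than that of C4-C1, 0.32. The bonds already present in the carbon framework carry C7-C1 with a bond order of 2.55 at the transition state, C5-C9 with a bond order of 1.21 and C9-C4 with a bond order of 1.44. The two bonds to oxygen in partner A stand with O10-C5 with a bond order of 1.57 and O6-C4 with a bond order of 1.95.

Which pair of frontier orbitals lies closer in energy? The gap from the HOMO of partner A to the LUMO of partner B at B3LYP-D3(BJ)/def2-SVP, 8.1 eV, is larger than the gap from the HOMO of partner B to the LUMO of partner A at B3LYP-D3(BJ)/def2-SVP, 6.1 eV. And which way has charge moved? Partner A has taken up 0.12 e of charge at the transition state, and partner B has given up 0.12 e of charge at the transition state.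

The remaining question concerns the position of the saddle point along the path, and it needs each new bond measured against its final state. O10-C7 has covered 16% of the way to its product bond order at the transition state, and C4-C1 has covered 31% of the way to its product bond order. The two forming bonds have made 24% of their change in bond order on average. The blind forecast that the transition state would be central does not hold: the saddle point is early. On the same geometries the more reliable ωB97M-V/def2-TZVP gives this step a barrier of 22.7 kcal/mol and a reaction energy of -57.0 kcal/mol.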